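Both paths begin from the same pair of molecules: `O=[C:8]=[C:3](Cl)Cl`, a ketene whose carbon C3 bears two chlorine atoms and whose carbon C8 is the carbonyl carbon, and `CN(C)C(=O)C[C:7]#[CH:1]`, an alkyne with a hydrogen on C1 and, on C7, a methylene group that links it to the dimethylamide group. Both also end in the same kind of skeleton. Each product holds a four-membered ring with a ketone and a carbon-carbon double bond inside it, and the chlorine atoms and the side chain stay on their carbons. On either path two bonds form, one from each ketene carbon to an alkyne carbon. C3-C8, drawn double in the ketene, drops to a single bond. C7-C1, drawn triple in the alkyne, ends as the double bond of the ring.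

The fork lies in the pairing of these four carbons. On the substituted carbon to carbonyl carbon path, `O=[C:8]=[C:3](Cl)Cl.CN(C)C(=O)C[C:7]#[CH:1]>>CN(C)C(=O)C[C:7]1=[CH:1][C:3](Cl)(Cl)[C:8]1=O`, C8-C7 and C3-C1 form. The carbonyl carbon is then bonded to the carbon that carries the side chain, and the dichlorinated carbon to the ring carbon that carries hydrogen, as in `CN(C)C(=O)CC1=CC(Cl)(Cl)C1=O`. On the unsubstituted carbon to carbonyl carbon path, `O=[C:8]=[C:3](Cl)Cl.CN(C)C(=O)C[C:7]#[CH:1]>>CN(C)C(=O)C[C:7]1=[CH:1][C:8](=O)[C:3]1(Cl)Cl`, C8-C1 and C3-C7 form. Here the carbonyl carbon is bonded to the ring carbon that carries hydrogen, and the dichlorinated carbon to the carbon with the side chain, as in `CN(C)C(=O)CC1=CC(=O)C1(Cl)Cl`.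

Several questions stand open. How far has each new bond come at each transition state? How high is each barrier? Does one new bond run ahead of the other, and does the same ketene carbon carry it on both paths?

For the progress of the bonds, bond orders are Wiberg bond orders in the IAO basis, at B3LYP-D3(BJ)/def2-SVP. Begin with the path that pairs C8 with C7: its optimised saddle point has C3-C1 at 2.76 Å and C8-C7 at 1.74 Å at the transition state of the substituted carbon to carbonyl carbon path. As for progress, C8-C7 has covered 53% of the way to its product bond order, and C3-C1 has covered 14% of the way to its product bond order. The path that pairs C8 with C1 comes next, with C3-C7 at 2.91 Å and C8-C1 at 1.86 Å at the transition state of the unsubstituted carbon to carbonyl carbon path. In the same terms, C8-C1 has covered 42% of the way to its product bond order, and C3-C7 has covered 6% of the way to its product bond order.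

Now the heights of the two saddle points. Here the level is ωB97M-V/def2-TZVP//B3LYP-D3(BJ)/def2-SVP in the gas phase, energies are told in electronic energy and a barrier is measured from the separated molecules, save where something else is named. Going from the unsubstituted carbon to carbonyl carbon path to the substituted carbon to carbonyl carbon path raises the barrier in electronic energy above the separated molecules at ωB97M-V/def2-TZVP//B3LYP-D3(BJ)/def2-SVP in the gas phase by 4.8 kcal/mol, from 13.0 kcal/mol to 17.8 kcal/mol. On these numbers, the unsubstituted carbon to carbonyl carbon path is favoured over the substituted carbon to carbonyl carbon path, of the paths computed.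

What separates the two transition states? Which new bond has come further at each of them? At the transition state of the unsubstituted carbon to carbonyl carbon path, C8-C1 is further along than C3-C7, and C8-C7 is further along than C3-C1 at the transition state of the substituted carbon to carbonyl carbon path. Both of these bonds end on the carbonyl carbon C8. Where do the saddle points stand between the two sides of the reaction? The transition state is early in both paths.

The two products differ in energy as well: the reaction energy in electronic energy between the separate, relaxed molecules of the two sides at ωB97M-V/def2-TZVP//B3LYP-D3(BJ)/def2-SVP in the gas phase on the substituted carbon to carbonyl carbon path, -56.4 kcal/mol, is higher than that on the unsubstituted carbon to carbonyl carbon path, -57.6 kcal/mol. The structures themselves were optimised with a second method, and for that method the barrier in electronic energy above the separated molecules at B3LYP-D3(BJ)/def2-SVP in the gas phase on the unsubstituted carbon to carbonyl carbon path, 5.5 kcal/mol, is lower than that on the substituted carbon to carbonyl carbon path, 10.7 kcal/mol.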